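`C=[C:4](N=[C:9]=[NH:2])[C:6](C)=O`

The bonds C4-C9 and C6-N2 have to be made and C6-C4 has to be broken in `C=[C:4](N=[C:9]=[NH:2])[C:6](C)=O>>C=[C:4]1N=[C:9]1[NH:2][C:6](C)=O`: how high is the barrier of this step?

This step is classed by the bonds that change in it: a carbon-carbon bond forms, a carbon-nitrogen bond forms, a carbon-carbon bond breaks and a carbon-nitrogen double bond becomes a single bond; the other members are steps that start from one molecule, taken from a public data set and computed anew, that share this pattern. In the steps of one class the same bonds change and the same ones share an atom; the members have at most 10 non-hydrogen atoms.

The reactant is an open chain with a carbodiimide unit. C4 carries a terminal methylene through a double bond, and its two further neighbours are the unlabelled nitrogen of that unit and C6, the carbonyl carbon of an acetyl group, which also bears a methyl group and the oxygen. From the unlabelled nitrogen the chain runs by a double bond to the central carbon C9 and by a second double bond to the end nitrogen N2, which carries one hydrogen. C6-C4 breaks, and the acetyl group leaves C4 for N2, where C6-N2 is the new bond. C4-C9 closes across the unlabelled nitrogen, and N2-C9 drops to a single bond. At the saddle point C4, C9, N2 and C6 make up a ring of four atoms. The product has a new three-membered ring of C4, C9 and the unlabelled nitrogen, with the methylene on C4 outside it. C9 now bears N2, and N2 bears its hydrogen and the acetyl group as an amide.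

The geometries come from B3LYP-D3(BJ)/def2-SVP; the barriers, electronic energies in the gas phase, count from the minimum at the reactant end of the path. Between B3LYP/def2-SVP and B3LYP-D3(BJ)/def2-SVP this step's barrier moves by -1.5 kcal/mol: from 90.7 kcal/mol to 89.2 kcal/mol. In its class, 101 steps computed alike, the same change comes to -0.6 kcal/mol in the median and to between -1.7 kcal/mol and 0.0 kcal/mol in eight of ten: this step lies inside that span. Here the allowance outweighs the class's median move, -0.6 kcal/mol; the barrier at B3LYP-D3(BJ)/def2-SVP of a next step computed alike is estimated by its barrier at B3LYP/def2-SVP with the class's median added, give or take 1.1 kcal/mol: eight of ten or more of the counted steps lay inside. Taken as it is, this step's barrier at B3LYP/def2-SVP misses the one at B3LYP-D3(BJ)/def2-SVP by 1.5 kcal/mol; the sum with the median, 90.1 kcal/mol, is 0.9 kcal/mol off, within the allowance. This step belongs to the 101 steps counted.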